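`CO[C:1]1=[CH:5][CH:8]=[CH:2]C1.O=C[CH:7]=[CH2:6]>>CO[C@@:1]12C[C@@H:2]([CH:8]=[CH:5]1)[CH2:6][C@H:7]2C=O`

`CO[C:1]1=[CH:5][CH:8]=[CH:2]C1.O=[N+]([O-])[CH:7]=[CH2:6]>>CO[C@@:1]12C[C@@H:2]([CH:8]=[CH:5]1)[CH2:6][C@H:7]2[N+](=O)[O-]`

Each of the two reactions drawn here, read from left to right, is a Diels-Alder reaction.

The single change between the two structures is the group on C7: a formyl group in the formyl member, a nitro group in the nitro member. The rest of the drawing is common to both. One partner is the same molecule in each reaction, a methoxy-substituted cyclopentadiene: a five-membered carbon ring with double bonds C1-C5 and C8-C2, joined through C5-C8, with a methylene carbon linking C1 and C2 and a methoxy group on C1. The other partner is a substituted ethene, propenal in the formyl member and nitroethene in the nitro member, with its double bond between C7 and C6; C6 is a terminal methylene carbon. In both reactions C1-C7 and C2-C6 form. No bond breaks as drawn. C1-C5, C8-C2 and C7-C6 each drop to a single bond, and C5-C8 rises to a double bond. The varied group stands directly on C7, an atom that receives one of the two new bonds. Each product is a bridged bicycle: a new six-membered ring of C1, C5, C8, C2, C6 and C7, spanned between C1 and C2 by the methylene carbon, with the methoxy group on C1 and the formyl or nitro group on C7.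

Gaps of 1.0 kcal/mol or less are left uncalled; every barrier below is an electronic energy in the gas phase; the geometries come from B3LYP-D3(BJ)/def2-SVP for both levels; a barrier means, for both members, the height above the separated molecules.

At M06-2X/def2-TZVP the barrier is 9.1 kcal/mol for the formyl member and 5.2 kcal/mol for the nitro member; between the two lies a gap of 3.9 kcal/mol, the nitro member being the lower.

For the formyl member the barrier at ωB97M-V/def2-TZVP is 9.9 kcal/mol, for the nitro member it is 6.1 kcal/mol; between the two lies a gap of 3.8 kcal/mol, the nitro member being the lower.

With the change of level the formyl member's barrier moves by +0.8 kcal/mol and the nitro member's by +0.9 kcal/mol; with its sign, as the nitro member's barrier less the formyl member's, the gap reads -3.9 kcal/mol and then -3.8 kcal/mol: a move of 0.1 kcal/mol.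

With 3,577 pairs of 3,821 reactions of this class counted, barriers move by 0.8 kcal/mol in the median, gaps by 0.2 kcal/mol, each taken without its sign; in eight of ten pairs the gap moves by 0.3 kcal/mol at most; where the gap is called at M06-2X/def2-TZVP, in 1,957 pairs, the order holds at ωB97M-V/def2-TZVP in 1,832, turns in none and is too close to call in 125; this pair is one of those counted.

Where a further pair of the class comes in, the gap at ωB97M-V/def2-TZVP is estimated as the gap at M06-2X/def2-TZVP, plus or minus 0.3 kcal/mol in eight cases of ten; against a gap's 0.2 kcal/mol, a barrier's own median move is 0.8 kcal/mol: twice as much or more; what is counted is what the change of level does to a pair's gap, not the error of either level.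

This pair's own move of the gap, 0.1 kcal/mol, lies within the 0.3 kcal/mol that covers eight cases of ten; the order of the two holds, with the nitro member the lower at M06-2X/def2-TZVP as at ωB97M-V/def2-TZVP.

How often such an estimate holds was counted on some computed cases of the class; for further cases it may hold less often.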